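What the forecaster could see was the pair of drawn structures, the list of bonds that change, and the question asked; what it could not see was any energy, length or bond order from the calculation. The reaction is `CO/[CH:6]=[CH:3]/[CH:5]=[CH2:8].CN1C(=O)[CH:7]=[CH:9]C1=O>>CO[C@@H:6]1[CH:3]=[CH:5][CH2:8][C@@H:7]2C(=O)N(C)C(=O)[C@H:9]12`. On the naming, partner A is `[CH2:8]=[CH:5]/[CH:3]=[CH:6]/OC`, which bears C3, C5, C6 and C8, and partner B is `CN1C(=O)[CH:7]=[CH:9]C1=O`, which bears C7 and C9. In the drawing, the methoxy group stands on C6, at one end of the four-carbon chain that runs through C3 and C5 to the methylene end C8. C7 and C9 are the two carbons of the double bond in the five-membered imide ring, each next to a carbonyl group. C8-C7 forms and C6-C9 forms. In the product C5-C3 rises to a double bond, while C8-C5 drops to a single bond, C3-C6 drops to a single bond and C7-C9 drops to a single bond. The reacting atoms form a ring of six atoms at the saddle point, and the arrangement is endo.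

The forecaster reasoned that the oxygen on C6 would act as a donor and push electron density toward the remote terminus C8. It thought that the two carbonyl groups would drain density from C7 and C9. From this pairing the forecaster expected a barrier well below that of an unactivated pair, once the cost of folding the chain into its reactive shape and the zero-point correction were counted. The forecaster argued that the two new bonds would not be equally developed. It expected C8-C7 to be the better developed of the two, since the largest coefficient should sit at C8. The bond at C6 was expected to remain long, because partial positive character there should be stabilised by the adjacent oxygen. Finally, the forecaster reasoned that a strongly exothermic reaction with a lowered barrier should have a saddle point resembling the reactants.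

Geometry comes before energy. The optimised saddle point has C8-C7 at 2.08 Å at the transition state, and the forecast of 2.10 Å for C8-C7 is 0.02 Å longer than the calculated value and counts as a hit. The other new bond is found with C6-C9 at 2.42 Å; for this distance, the forecast of 2.50 Å for C6-C9 is 0.08 Å longer than the calculated value and counts as a hit. For reference, the path ends with C8-C7 at 1.55 Å at the product end of the path and C6-C9 at 1.56 Å.

How far the bonding has changed is a separate question from distance, and it needs a definition: by bond order is meant the Wiberg bond order in the IAO basis, by charge the IAO charge, at B3LYP-D3(BJ)/def2-SVP. Within the calculation, C8-C7 has covered 44% of the way to its product bond order at the transition state, whereas C6-C9 has covered 25% of the way to its product bond order. On average the two forming bonds stand at 34% of their change in bond order. The four bonds of the old pi framework can be read alongside: the chain shows a bond order of 1.41 for C8-C5, a bond order of 1.42 for C5-C3 and a bond order of 1.40 for C3-C6, and the imide shows a bond order of 1.41 for C7-C9. As to where the saddle point lies on the path, the blind forecast that the transition state would be early holds: the saddle point is early.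

Charge moves between the two molecules as well: partner A has given up 0.23 e of charge at the transition state.

The energies require a convention, stated once: the level is ωB97M-V/def2-TZVP//B3LYP-D3(BJ)/def2-SVP in the gas phase and the energies are given in electronic energy with zero-point energy, unless something else is named; a barrier is counted from the separated molecules. The overall change is a reaction energy in electronic energy with zero-point energy between the separate, relaxed molecules of the two sides at ωB97M-V/def2-TZVP//B3LYP-D3(BJ)/def2-SVP in the gas phase that comes to -41.0 kcal/mol. At the level of the geometry alone the climb comes out as a 3.0 kcal/mol barrier in electronic energy above the separated molecules at B3LYP-D3(BJ)/def2-SVP in the gas phase. It can be split into parts for each molecule. Reaching the saddle-point geometry takes 19.0 kcal/mol of electronic energy to distort partner A into its transition-state shape at B3LYP-D3(BJ)/def2-SVP in the gas phase. The corresponding cost on the other side is 10.3 kcal/mol of electronic energy to distort partner B into its transition-state shape at B3LYP-D3(BJ)/def2-SVP in the gas phase. Set against these is an electronic interaction energy of -26.2 kcal/mol between the two distorted partners at the transition state at B3LYP-D3(BJ)/def2-SVP in the gas phase. The quantity that was asked for is a 12.2 kcal/mol barrier in electronic energy with zero-point energy above the separated molecules at ωB97M-V/def2-TZVP//B3LYP-D3(BJ)/def2-SVP in the gas phase. The blind forecast of 14.0 kcal/mol for the barrier in electronic energy with zero-point energy above the separated molecules at ωB97M-V/def2-TZVP//B3LYP-D3(BJ)/def2-SVP in the gas phase lies 1.8 kcal/mol over the calculated value and counts as a hit.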